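Read as drawn, the step `C[C:5](=O)[C@@:2]1(N)C[C:1]12C[CH2:9]2>>C[C:5](=O)[CH2:9]C[C:1]1=[C:2](N)C1` has an acetyl group and an amino group on one ring carbon, C2, of a spiropentane, and C2 is bonded directly to the spiro carbon C1. By its class are meant the steps of two public data sets, computed anew, that share its pattern of bonds formed, broken and changed in order between the same elements. The reactant, `C[C:5](=O)[C@@:2]1(N)C[C:1]12C[CH2:9]2`, is built from two cyclopropane rings that share C1. One ring holds C1, C2 and an unlabelled methylene carbon; the other holds C1, the methylene carbon C9 and a further unlabelled methylene carbon. C2 is a stereocentre as drawn: it bears the amino nitrogen, the carbonyl carbon C5, C1 and the ring methylene carbon. C5 bears the carbonyl oxygen and a methyl group. C9 bears two hydrogens. The reacting atoms form an open chain in the reactant: C5 is bonded to C2, C2 to C1, and C1 to C9. Both structures are neutral and carry no formal charges. In this step C9-C5 forms, C2-C5 breaks and C1-C9 breaks, while C2-C1 rises to a double bond. The acetyl group therefore passes from C2 to C9, and the ring that held C9 opens. The product, `C[C:5](=O)[CH2:9]C[C:1]1=[C:2](N)C1`, is a ketone with a cyclopropene ring. Its new features are the double bond between C1 and C2, the amino group on that double bond at C2, and the open chain on C1, which runs through the former ring methylene carbon to C9 and ends in the acetyl group. At the saddle point the reacting atoms form a ring of four atoms. Counted from the minimum at the reactant end of the path: electronic energies, gas phase, geometries from B3LYP-D3(BJ)/def2-SVP throughout. From M06-2X/def2-TZVP to ωB97M-V/def2-TZVP this step's barrier goes from 79.1 kcal/mol to 77.5 kcal/mol: by -1.6 kcal/mol. Of its class 413 steps are computed alike: for them that move has a median of +0.6 kcal/mol, and eight of ten lie between -0.9 kcal/mol and +1.7 kcal/mol: this step lies under the lower end of that span. For a next step of this class computed alike: add the class's median to the barrier at M06-2X/def2-TZVP and allow for 1.5 kcal/mol: in eight of ten or more of these steps the sum lay that near the barrier at ωB97M-V/def2-TZVP. For this step the sum is 79.7 kcal/mol and the barrier at ωB97M-V/def2-TZVP 77.5 kcal/mol: 2.2 kcal/mol apart, outside the allowance; taken as it is, the barrier at M06-2X/def2-TZVP misses that at ωB97M-V/def2-TZVP by 1.6 kcal/mol; this step is one of the 413 steps counted.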